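A: Here is the reactant, `[H]/N=[CH:5]\[N:2](C)[C:4](=O)[NH:9]O`. On seeing it beside the two products, the forecaster thought of a carbon handed from one nitrogen to another. C5 leaves N2 and ends on N9, and methyl isocyanate is set free.

B: Let me read that off the drawing. N9-C5 forms. N2-C5 breaks and N9-C4 breaks. What remains is `C[N:2]=[C:4]=O` and `[H]/N=[CH:5]\[NH:9]O`. And the four atoms C5, N2, C4 and N9 close a cycle.

A: Yes, a ring of four atoms at the transition state. The forecaster pictured the lone pair of N9 attacking C5, and it reasoned that the imine on C5 could take up electron density during that attack. It thought that N2 would meanwhile give its lone pair toward C4.

B: What did that mean for the barrier?

A: The forecaster argued that a four-membered cyclic arrangement should give poor overlap for the forming and breaking bonds, so the barrier was expected to be high. The forecaster reasoned that the push from N2 and the pull of the imine should bring it down below that of a pure thermal four-centre shift. The new cumulated bonding in the isocyanate was expected to make up for the lost bond at C5.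

B: And the geometry?

A: The forecaster reasoned that one carbon passing between two alike nitrogens should give two roughly equal distances. It expected the breaking bond to be the shorter of the two, since the amidine unit was thought to keep C5 tied to N2 until N9 was engaged. With the bond between N9 and C4 expected to be only partly broken as well, the forecaster judged that the transition state should lie centrally on the path.

B: Then the optimised structures. Where do the bonds begin and end?

A: The starting minimum has N2-C5 at 1.40 Å at the reactant end of the path and N9-C4 at 1.38 Å. The new bond finishes as N9-C5 at 1.37 Å at the product end of the path.

B: What about the forming bond at the saddle point?

A: There the calculation finds N9-C5 at 1.73 Å at the transition state. On that distance, the forecast of 1.95 Å for N9-C5 was 0.22 Å too long.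

B: And the bond that lets C5 go?

A: The same structure shows N2-C5 at 1.88 Å. The forecast of 1.85 Å for N2-C5 was 0.03 Å too short, which counts as a hit. But the guess that the breaking N2-C5 bond would be shorter than the forming N9-C5 bond does not hold.

B: The third bond of the ring is still open.

A: It stands as N9-C4 at 1.52 Å. Side by side, N2-C5 at the transition state, 1.88 Å, is longer than N9-C4, 1.52 Å.

B: Is this a proper saddle point, and what moves in it?

A: It carries a single imaginary frequency of 435i cm-1. Within that mode, N2-C5 makes up 55% of the stretching of the three forming and breaking bonds in the imaginary mode, and N9-C5 makes up 39% of the stretching of the three forming and breaking bonds in the imaginary mode. For the remaining bond, N9-C4 makes up 6% of the stretching of the three forming and breaking bonds in the imaginary mode.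

B: Lengths are one scale. How far have the bonds come electronically?

A: A word on definitions: bond orders are Wiberg bond orders in the IAO basis and charges are IAO charges, at B3LYP-D3(BJ)/def2-SVP. On that scale, N9-C5 has made 50% of its change in bond order at the transition state, and N2-C5 has made 59% of its change in bond order. For the urea bond, N9-C4 has made 31% of its change in bond order.

B: So how do the two breaking bonds stand to one another?

A: At the transition state, N9-C4 is less advanced than N2-C5. The bond from N2 to the carbonyl carbon shows a bond order of 1.44 for N2-C4 at the transition state.

B: Do the charges on the two nitrogens move?

A: N2 goes from a charge of -0.18 e on N2 at the reactant end of the path to a charge of -0.31 e on N2 at the transition state. N9 goes from a charge of -0.18 e on N9 at the reactant end of the path to a charge of -0.04 e on N9 at the transition state.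

B: And the position of the saddle point as a whole?

A: Over the ring, the three forming and breaking bonds have made 46% of their change in bond order on average, with a synchronicity of 0.83 at the transition state. As to where that leaves it on the path, the blind forecast that the transition state would be central holds: this is a central transition state.

B: That leaves the energies. Which convention?

A: For these, what follows is electronic energy at ωB97M-V/def2-TZVP on geometries from B3LYP-D3(BJ)/def2-SVP in the gas phase wherever nothing else is named, with each barrier counted from the minimum at the reactant end of the path. The fragmentation comes with a reaction energy of 15.4 kcal/mol in electronic energy between the minima at the two ends of the path at ωB97M-V/def2-TZVP//B3LYP-D3(BJ)/def2-SVP in the gas phase.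

B: How high is the climb to the four-membered ring?

A: The computed profile has a 55.1 kcal/mol barrier in electronic energy above the minimum at the reactant end of the path at ωB97M-V/def2-TZVP//B3LYP-D3(BJ)/def2-SVP in the gas phase. Against that height, the blind forecast of 40.0 kcal/mol for the barrier in electronic energy above the minimum at the reactant end of the path at ωB97M-V/def2-TZVP//B3LYP-D3(BJ)/def2-SVP in the gas phase was 15.1 kcal/mol too low.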